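The forecaster thought of the ring before all else on seeing the two sides of this step. They are drawn thus: `C1N([c:11]2[cH:6][c:5]([c:2](Br)cc2[C@@H]1CCl)[O:4][CH2:1][CH:7]=[CH2:3])S(C)(=O)=O>>C1=[C:2]([C:5]([C@@H:6]([C:11]2N(S(=O)(C)=O)C[C@@H](CCl)C1=2)[CH2:3][CH:7]=[CH2:1])=[O:4])Br`

The change drawn is a Claisen shift of an allyl aryl ether.

Which bonds change? C3-C6 forms and C1-O4 breaks. In the product, C7-C1 becomes double, C3-C7 becomes a single bond and O4-C5 turns into a double bond.

What would the barrier be? The forecaster reasoned that the ring would lose its aromatic character in this step. It expected the new carbon-carbon bond and the carbonyl group to repay that cost only in part. It reasoned from the barrier it expected for simple allyl phenyl ethers. The substituents should change that value only slightly. The forecaster reasoned that the nitrogen on C11 would be a donor weakened by its sulfonyl group and would slightly increase the electron density at C6. The bromine on C2 should slightly stabilise developing aryloxy character and should help C1-O4 to loosen. The fused five-membered ring might make the loss of aromatic character a little easier. The forecaster concluded that these effects should lower the barrier slightly.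

What would the two changing bonds look like at the saddle point? The forecaster reasoned that bond breaking would run ahead of bond making. It expected C1-O4 to be clearly stretched and expected C3-C6 to be somewhat longer.

How high is the step? Turning to energies, the zero is the starting minimum, with gas-phase electronic energy, unless noted. Behind both energies and geometries stands OrbMol v2 (a neural network potential). This step carries a reaction energy that comes to 7.2 kcal/mol between the two end minima. The climb comes out as a barrier of 35.0 kcal/mol, and the blind guess of 36.0 kcal/mol for the barrier proved 1.0 kcal/mol too high. A single initial conformer lies behind the barrier.

How far have the bonds changed at the transition state? Here, the Wiberg bond orders stem from GFN2-xTB. Around C6, the calculation places a C5-C6 bond order of 1.18 in the transition structure beside a C6-C11 bond order of 1.23. The other two bonds at C5 show an O4-C5 bond order of 1.45 and a C5-C2 bond order of 1.16. The allyl unit has a C7-C1 bond order of 1.48 and a C3-C7 bond order of 1.45. The two bonds drawn as forming and breaking carry a C3-C6 bond order of 0.36 and a C1-O4 bond order of 0.32.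

What about the lengths? The new carbon-carbon bond comes next. The optimised structure has a C3-C6 separation of 1.56 Å at the path's product end. The calculation then has C3-C6 of length 2.14 Å in the transition state, and the guess of 2.38 Å for C3-C6 turned out 0.24 Å too long.

The breaking bond remains. The reactant holds C1-O4 at 1.44 Å at the reactant end. Against this stands C1-O4 at 2.06 Å at the saddle, and the guess of 2.20 Å for C1-O4 came out 0.14 Å too long. The potential approximates ωB97M-V with def2-TZVPD. The energy of the saddle point was lowered by three tenths of a kcal/mol, to match DFT on like steps.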